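`CN(C)C(=O)[CH:6]=[N+:5]=[N-:4].COCC[C:1]#[CH:9]`

I start with the groups. C6 carries a dimethylamide group and one hydrogen, and N5 and N4 run on from it in a row, with a formal plus on N5 and a formal minus on N4: `CN(C)C(=O)[CH:6]=[N+:5]=[N-:4]`. C9 is the alkyne carbon with one hydrogen, and C1 is the alkyne carbon with a chain that ends in a methoxy group: `COCC[C:1]#[CH:9]`. The drawing of the step puts them together: `CN(C)C(=O)[CH:6]=[N+:5]=[N-:4].COCC[C:1]#[CH:9]>>COCC[C:1]1=[CH:9][C@@H:6](C(=O)N(C)C)[N:5]=[N:4]1`.

The step drawn here, read from left to right, is a 1,3-dipolar cycloaddition of a diazo compound to an alkyne.

C6-C9 forms between the carbon with the amide group and the alkyne carbon with the hydrogen. N4-C1 forms between the end nitrogen and the alkyne carbon with the chain. So a ring of five atoms closes, running C1, C9, C6, N5, N4. C6-N5 drops to a single bond. C9-C1 is drawn triple in the alkyne and double in the ring. N5-N4 is drawn double on both sides, and both nitrogens carry no formal charge in the ring. The dimethylamide group stands on the ring carbon next to N5, and the chain stands on the ring carbon next to N4.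

Now I follow the path. The bond orders are of Wiberg's kind, in the IAO basis. Unless something else is named, an energy here is an electronic energy at B3LYP-D3(BJ)/def2-SVP in the gas phase and a barrier is counted from the complex of the two partners. The atoms to watch are C6 and C9, then N4 and C1. Once 3% of the stretch of the path in which the bonds change lies behind, the electronic energy at B3LYP-D3(BJ)/def2-SVP in the gas phase has come to 12.8 kcal/mol above the complex of the two partners; C6-C9 measures 2.54 Å (bond order 0.07), N4-C1 measures 2.55 Å (0.06).

How high is the barrier? The calculation gives a barrier that comes to 21.3 kcal/mol in electronic energy above the complex of the two partners at B3LYP-D3(BJ)/def2-SVP in the gas phase. Beside it stands a barrier that comes to 23.8 kcal/mol in electronic energy above the complex of the two partners at ωB97M-V/def2-TZVP//B3LYP-D3(BJ)/def2-SVP in the gas phase.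

Where does the transition state lie? The transition state comes at 31% of the stretch of the path in which the bonds change. How far have the two forming bonds come there? Early or late is judged here by the bond orders: on average the two forming bonds have come 27% of their way at the transition state (early under 40%, late over 60%), which makes it early; the place on the way, in per cent of the stretch, is a second measure. At the transition state the reacting atoms form a ring of five atoms, and the carbonyl group on C6 is s-trans, with its oxygen on the side of its bond to C6 away from the double bond C6-N5. Along the path the bonds change in one stage.

I look at C6-C9 and N4-C1 again, on the other side of the transition state. Once 98% of the stretch of the path in which the bonds change lies behind, the electronic energy at B3LYP-D3(BJ)/def2-SVP in the gas phase has come to 36.1 kcal/mol below the complex of the two partners; C6-C9 measures 1.53 Å (bond order 0.99), N4-C1 measures 1.54 Å (1.00). At 98% of that stretch the path is not yet at its end: the energy there lies 7.3 kcal/mol above the minimum at the product end of the path. For the whole step, the calculation has a -43.4 kcal/mol reaction energy in electronic energy between the minima at the two ends of the path at B3LYP-D3(BJ)/def2-SVP in the gas phase.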